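The reactant `C=[C:9](/[N:6]=[C:7](/N)[OH:4])[CH:5](C)C` carries a hydroxyl group, O4-H4, on carbon C7, which also bears an amino group and is drawn with a double bond to nitrogen N6. N6 is attached to C9, a carbon that holds a terminal methylene group through a double bond and an isopropyl group through its central carbon C5. Read along the chain, the atoms run O4, C7, N6, C9, C5, and H4 on O4 completes the set of reacting atoms. The products are propane, `C[CH2:5]C`, and the cumulene `C=[C:9]=[N:6][C:7](N)=[O:4]`. Two bonds break, O4-H4 and C5-C9. One new bond, C5-H4, forms. In the drawn structures C7-O4 rises to a double bond, C7-N6 drops to a single bond, and C9-N6 rises to a double bond. At the transition state the reacting atoms form a ring of six atoms.

From the structures alone, the forecaster pictured a cyclic shift of electron pairs around this ring and expected the whole change to run as one stage with no intermediate. The forecaster reasoned that cleaving a strong carbon-carbon single bond and an oxygen-hydrogen bond to release an alkane would be costly, so that the barrier should be high. The forecaster thought that the light hydrogen would move first and that the new bond to C5 would change before the stiff carbon-carbon bond gave way. The forecaster concluded that the transition state should be central, with the hydrogen shared between its two partners.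

Two conventions are needed for following the path: the level is B3LYP-D3(BJ)/def2-SVP in the gas phase and the energies are given in electronic energy, unless something else is named; a barrier is counted from the minimum at the reactant end of the path, and the bond orders are of Wiberg's kind, in the IAO basis. The first place to look is the position of H4 between O4 and C5, beside the length of the bond from C9 to the isopropyl carbon: 25% into the stretch of the path in which the bonds change, the electronic energy at B3LYP-D3(BJ)/def2-SVP in the gas phase stands at 45.9 kcal/mol above the minimum at the reactant end of the path; C5-H4 is 1.68 Å long (bond order 0.10), O4-H4 is 1.00 Å long (0.71), C5-C9 is 1.99 Å long (0.72). Where does the top of the path lie, and what is its energy? On its location, the transition state comes at 42% of the stretch of the path in which the bonds change. The climb to it comes out as a 59.6 kcal/mol barrier in electronic energy above the minimum at the reactant end of the path at B3LYP-D3(BJ)/def2-SVP in the gas phase. Single-point energies on the same geometries give a 64.0 kcal/mol barrier in electronic energy above the minimum at the reactant end of the path at ωB97M-V/def2-TZVP//B3LYP-D3(BJ)/def2-SVP in the gas phase. As for the height, the blind forecast of 45.0 kcal/mol for the barrier in electronic energy above the minimum at the reactant end of the path at B3LYP-D3(BJ)/def2-SVP in the gas phase was 14.6 kcal/mol too low. Beyond the top, the same three distances are the ones to read again, with attention to which partner now keeps H4: 49% into the stretch of the path in which the bonds change, the electronic energy at B3LYP-D3(BJ)/def2-SVP in the gas phase stands at 56.9 kcal/mol above the minimum at the reactant end of the path; C5-H4 is 1.18 Å long (bond order 0.60), O4-H4 is 1.52 Å long (0.17), C5-C9 is 2.12 Å long (0.26). Regarding the character of the saddle point, the blind forecast that the transition state would be central holds: judged by how far the bond changes have come, the transition state is central. The sequence of the bond changes can be read from the points at which each bond passes the middle of its change: C5-C9 reaches half of its change at 38% of the stretch of the path in which the bonds change, O4-H4 reaches half of its change at 40% of that stretch, and C5-H4 reaches half of its change at 43% of that stretch. For the two breaking bonds, at the transition state, C5-C9 and O4-H4 are about equally far along. The blind forecast that C5-H4 would change before C5-C9 along the path stays open: the calculation does not settle it. On the form of the profile, the forecast that the path would run in one stage holds: the path has a single stage.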